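`Clc1ccc([C:4]#[N+:6][S-:8])cc1.COC[C:1]#[CH:9]>>COC[c:1]1[c:4](-c2ccc(Cl)cc2)[n:6][s:8][cH:9]1`

`Fc1ccccc1[C:4]#[N+:6][S-:8].COC[C:1]#[CH:9]>>COC[c:1]1[c:4](-c2ccccc2F)[n:6][s:8][cH:9]1`

The two reactions drawn here belong to one class: read from left to right, each is a 1,3-dipolar cycloaddition of a nitrile sulfide to an alkyne.

The single change between the two structures is the benzene ring on C4. In the 4-chlorophenyl member, that ring carries chlorine on the carbon opposite the one joined to C4. In the 2-fluorophenyl member, it carries fluorine on the carbon right beside the one joined to C4. The ring sits directly on C4, an atom that gains a bond, and each halogen stands on that ring, away from the reacting atoms.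

Everything else is shared. The nitrile sulfide is a chain of three atoms: C4 is triply bonded to N6, and N6 is joined to S8, with a positive charge drawn on N6 and a negative charge on S8. The alkyne partner has a triple bond between C1 and C9; C9 is the end carbon and carries a hydrogen, while C1 carries a methoxymethyl group.

Two bonds form in each member: C4-C1 and S8-C9. C4-N6 and C1-C9, both drawn triple in the reactants, are ring bonds in the products. Every atom of the two reactants ends up in the product.

Each product is an isothiazole, a five-membered ring made of C1, C4, N6, S8 and C9. The methoxymethyl group remains on C1, and C9 keeps its hydrogen.

For either member a barrier is the height above the separated molecules; one set of geometries, from B3LYP-D3(BJ)/def2-SVP, serves both kinds of energy, and the harmonic frequencies come from there too; a gap is called only where it is larger than 1.0 kcal/mol; all barriers here come from one level, B3LYP-D3(BJ)/def2-SVP, in the gas phase; 298.15 K and 1 atm, ideal gas, are the conditions of the free energies; from two separated molecules a barrier in free energy also counts the free motion that is lost when the two move as one at the saddle point, which the electronic energy leaves out. In electronic energy the barrier is 6.5 kcal/mol for the 4-chlorophenyl member and 5.2 kcal/mol for the 2-fluorophenyl member; the 2-fluorophenyl member's is the lower by 1.3 kcal/mol. The 4-chlorophenyl member's barrier stands at 18.6 kcal/mol and the 2-fluorophenyl member's at 18.6 kcal/mol in free energy: the two are the same to the tenth, too close to call. The change from electronic energy to free energy moves the 4-chlorophenyl member's barrier by +12.1 kcal/mol and the 2-fluorophenyl member's by +13.4 kcal/mol; the gap between the two, counted as the 2-fluorophenyl member's barrier less the 4-chlorophenyl member's, changes from -1.3 kcal/mol to 0.0 kcal/mol, by 1.3 kcal/mol. For the 312 pairs counted in this class, which 247 reactions make up, a gap moves by 0.4 kcal/mol in the median where a barrier moves by 11.5 kcal/mol (sizes alone), and by 1.0 kcal/mol or less in eight pairs of ten; where the gap is called in electronic energy, in 99 pairs, the order holds in free energy in 73, turns in none and is too close to call in 26; the count takes in this pair too. Where a further pair of the class comes in, take the gap in electronic energy as the estimate of the gap in free energy, usually to within 1.0 kcal/mol; a single barrier is another matter: its median move, 11.5 kcal/mol, is at least twice the gap's, 0.4 kcal/mol; the 1.0 kcal/mol comes from the spread of the gaps' moves and says nothing of the error of the harmonic treatment. For this pair the gap's move is 1.3 kcal/mol: beyond the 1.0 kcal/mol that covers eight cases of ten; the 2-fluorophenyl member has the lower barrier in electronic energy; in free energy the two are too close to call.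

How often such an estimate holds was counted on some computed cases of the class; for further cases it may hold less often.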